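What a forecaster had in hand for this step was limited: the structures, the bonds that change, the level, the medium and the question put to it. It had no energy, no length and no charge from the calculation. Partner A is `[CH3:8]O`, which bears H8 and C8, and partner B is `C[CH2:1][CH:6]=O`, which bears C1 and C6. In the drawn structures C1 is the methylene carbon of partner B and is bonded to the aldehyde carbon C6, while C8 of partner A carries the hydroxyl group and H8. C1-C6 breaks and C8-H8 breaks, while C1-H8 forms and C6-C8 forms. The products are `C[CH3:1]` and `O=[CH:6][CH2:8]O`. The reacting atoms C1, C6, C8 and H8 form a ring of four atoms at the transition state.

The forecaster reasoned that such a four-center array cannot keep all four partial bonds well aligned at once. It argued that a carbon-carbon bond must be largely broken before the new one can compensate. The hydrogen transfer was thought to be the easier part of the exchange, since a hydrogen atom could bridge two carbons at small directional cost. It judged that the rupture of C1-C6 would carry the main cost. The forecaster thought the aldehyde group on C6 and the hydroxyl group on C8 would keep the barrier from climbing further. The forecaster guessed a single figure for that barrier. The forecaster reasoned that one carbon-carbon bond is traded for another of similar strength. It concluded that the exchange should be close to thermoneutral. It expected a central transition state. The forecaster expected C1-C6 to be stretched well beyond its normal length. It expected C1-H8 to be still long with H8 roughly shared between C8 and C1. It guessed a figure for each of these two lengths.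

Turning to the computed step, the path has a single stage, and the transition state on it has a single imaginary frequency of 1397i cm-1. In that mode C1-H8 makes up 49% of the stretching of the four forming and breaking bonds in the imaginary mode, and C8-H8 makes up 48% of the stretching of the four forming and breaking bonds in the imaginary mode. For the two carbon-carbon bonds, C6-C8 makes up 2% of the stretching of the four forming and breaking bonds in the imaginary mode, and C1-C6 makes up 2% of the stretching of the four forming and breaking bonds in the imaginary mode.

Energies enter here, and barriers are counted from the separated molecules; unless something else is named they are given in electronic energy, in the gas phase, at M06-2X/def2-TZVP//B3LYP-D3(BJ)/def2-SVP. Two barriers come out of the calculation. One is a barrier in electronic energy above the separated molecules at B3LYP-D3(BJ)/def2-SVP in the gas phase that comes to 73.7 kcal/mol. The other is a barrier in electronic energy above the separated molecules at M06-2X/def2-TZVP//B3LYP-D3(BJ)/def2-SVP in the gas phase that comes to 77.2 kcal/mol; the blind forecast of 78.0 kcal/mol for the barrier in electronic energy above the separated molecules at M06-2X/def2-TZVP//B3LYP-D3(BJ)/def2-SVP in the gas phase lies 0.8 kcal/mol over the calculated value and counts as a hit. Across the step as a whole the calculation has a -3.2 kcal/mol reaction energy in electronic energy between the separate, relaxed molecules of the two sides at M06-2X/def2-TZVP//B3LYP-D3(BJ)/def2-SVP in the gas phase.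

The barrier can be taken apart into the two partners. The electronic distortion energy of partner A at B3LYP-D3(BJ)/def2-SVP in the gas phase, 46.6 kcal/mol, is larger than that of partner B, 43.2 kcal/mol. Against this stands an electronic interaction energy of -16.0 kcal/mol between the two distorted partners at the transition state at B3LYP-D3(BJ)/def2-SVP in the gas phase. Judged by the distortion energies at this level, the guess that the rupture of C1-C6 in partner B would carry the main cost does not hold. On the orbital side, the gap from the HOMO of partner A to the LUMO of partner B at B3LYP-D3(BJ)/def2-SVP, 6.5 eV, is smaller than the gap from the HOMO of partner B to the LUMO of partner A at B3LYP-D3(BJ)/def2-SVP, 8.4 eV.

Charge is the next question, and the bond orders are of Wiberg's kind, in the IAO basis and the charges are IAO charges, at B3LYP-D3(BJ)/def2-SVP. Partner A has given up 0.26 e of charge at the transition state, and partner B has taken up 0.26 e of charge at the transition state. The migrating atom goes from H8 with a charge of 0.09 e at the reactant end of the path to H8 with a charge of 0.27 e at the transition state. The aldehyde carbon goes from C6 with a charge of 0.28 e at the reactant end of the path to C6 with a charge of 0.14 e at the transition state.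

Now the geometry of the ring. The product structure has C1-H8 measuring 1.10 Å at the product end of the path. The optimised transition structure has C1-H8 measuring 1.45 Å at the transition state; the forecast of 1.50 Å for C1-H8 is 0.05 Å longer than the calculated value and counts as a hit. The carbon-carbon bond that breaks appears in the reactant structure as C1-C6 measuring 1.50 Å at the reactant end of the path. The saddle point has C1-C6 measuring 1.88 Å at the transition state. The forecast of 2.10 Å for C1-C6 is 0.22 Å longer than the calculated value. The breaking bond to hydrogen runs from C8-H8 measuring 1.11 Å at the reactant end of the path to C8-H8 measuring 1.57 Å at the transition state. The new carbon-carbon bond runs from C6-C8 measuring 1.92 Å to C6-C8 measuring 1.51 Å at the product end of the path.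

What remains is how far each bond has come. The two carbon-carbon bonds show C6-C8 with a bond order of 0.49 at the transition state and C1-C6 with a bond order of 0.51. The two bonds to hydrogen show C1-H8 with a bond order of 0.24 and C8-H8 with a bond order of 0.18. C6-C8 has covered 49% of the way to its product bond order, and C1-C6 has covered 50% of the way to its product bond order. Along the path C1-C6 and C6-C8 change together. C1-H8 has covered 25% of the way to its product bond order at the transition state, and C8-H8 has covered 81% of the way to its product bond order. The four forming and breaking bonds have made 51% of their change in bond order on average. The blind forecast that the transition state would be central holds: this is a central transition state.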